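Question: how high is the barrier when `O=C=CO` and `C=C(C)C` combine to give `CC(C)(C)C(=O)C=O`, and what does the transition state look like?

The forecaster could see the two drawn reactants, the drawn product and the list of bonds that change, and was told the method and the medium. It could see no energy, no distance and no bond order. With labels the reaction is `C[C:7](C)=[CH2:5].O=[C:3]=[CH:2][OH:9]>>C[C:7](C)([C:3](=O)[CH:2]=[O:9])[CH3:5]`. As for the names, partner A is `O=[C:3]=[CH:2][OH:9]`, which bears H9, C2, C3 and O9, and partner B is `[CH2:5]=[C:7](C)C`, which bears C5 and C7.

What the drawings alone say comes next. H9 sits on O9 in the reactant and on C5 in the product. O9-H9 breaks. C5-H9 forms. C7-C3 forms as well, and C7 then bears four carbon neighbours. The atoms H9, O9, C2, C3, C7 and C5 make up a ring of six atoms at the transition state.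

From these structures the forecaster reasoned toward its guesses as follows. It reasoned that hydrogen delivery to the methylene end C5 would develop tertiary character at C7, which the two methyl groups should stabilise. The forecaster concluded that the hydrogen transfer should run ahead of the carbon-carbon closure. It expected the new carbon-carbon contact to be long still when the hydrogen is about midway. The forecaster judged the reaction to be strongly downhill, and it thought a hydrogen shift through a six-membered ring should be comfortable. The forecaster inferred that the barrier should be of middling height. It pictured the hydrogen near the middle of its way. It expected the hydrogen to stay somewhat closer to oxygen than to carbon, since the forecaster thought the bond to oxygen the stiffer one. The forecaster concluded that the transition state as a whole should be central.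

Now the calculation, geometry at the start. The hydrogen sets out with O9-H9 measuring 0.98 Å at the reactant end of the path. The saddle point has C5-H9 at 1.27 Å and C7-C3 at 2.55 Å and O9-H9 at 1.32 Å at the transition state. For reference, the finished bonds show C5-H9 measuring 1.10 Å at the product end of the path and C7-C3 measuring 1.53 Å.

How far has each bond come? A convention is needed here: charges are IAO charges and bond orders are Wiberg bond orders in the IAO basis, at B3LYP-D3(BJ)/def2-SVP. For the bond that breaks, O9-H9 stands at 57% of its change in bond order at the transition state. For the new bond to hydrogen, C5-H9 stands at 54% of its change in bond order. For the carbon-carbon bond, C7-C3 stands at 20% of its change in bond order. On the sequence, along the path C7-C3 lags behind C5-H9, and along the path C7-C3 lags behind O9-H9. Over the whole set, on average the three forming and breaking bonds stand at 44% of their change in bond order at the transition state. As to the course of the reaction, the path runs in one stage.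

The energy is the remaining item. The convention: barriers are counted from the separated molecules; unless something else is named they are given in electronic energy, in the gas phase, at ωB97M-V/def2-TZVP//B3LYP-D3(BJ)/def2-SVP. The calculation gives a barrier of 23.5 kcal/mol in electronic energy above the separated molecules at ωB97M-V/def2-TZVP//B3LYP-D3(BJ)/def2-SVP in the gas phase.

The verdicts go item by item. On the forming bond to hydrogen: the blind forecast of 1.35 Å for C5-H9 at the transition state came out 0.08 Å too long, which counts as a hit. On the breaking bond to hydrogen: the forecast of 1.25 Å for O9-H9 came out 0.07 Å too short, which counts as a hit. On the position of the saddle point: the blind forecast that the transition state would be central holds: this is a central transition state. On the height of the climb: the blind forecast of 20.0 kcal/mol for the barrier in electronic energy above the separated molecules at ωB97M-V/def2-TZVP//B3LYP-D3(BJ)/def2-SVP in the gas phase came out 3.5 kcal/mol too low.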